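On the diene `CO/[CH:3]=[CH:8]\[CH:5]=[CH2:1]` the end carbon C3 carries the methoxy group, while the other end, C1, is a bare methylene. The aldehyde `c1coc([CH:6]=[O:4])n1` offers C6 and O4, with the oxazole ring on C6. The whole step is drawn as `CO/[CH:3]=[CH:8]\[CH:5]=[CH2:1].c1coc([CH:6]=[O:4])n1>>CO[C@H:3]1[CH:8]=[CH:5][CH2:1][C@H:6](c2ncco2)[O:4]1`. C1-C6 forms, C3-O4 forms, and a six-membered ring closes. Between the new bonds, C5-C8 rises to a double bond, while C1-C5, C3-C8 and C6-O4 drop from double to single bonds.

What is changed? The second member has a chloro group in place of the methoxy group, as in `[CH2:1]=[CH:5]/[CH:8]=[CH:3]\Cl`, and the aldehyde stays the same. The varied group sits on C3, an atom that gains a bond.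

What should this do to the barrier? The forecaster reasoned that C6 was the electrophilic end of the aldehyde and that C1 would need enriching through the diene. A methoxy lone pair should push density along the diene onto C1. It should also ease the positive character developing at C3. The forecaster judged that a chloro group would pit weak donation against an inductive pull. The forecaster expected the methoxy member to have the lower barrier and put a figure on the gap.

Unless something else is named, an energy here is an electronic energy at ωB97M-V/def2-TZVP on geometries from B3LYP-D3(BJ)/def2-SVP in the gas phase and a barrier is counted from the separated molecules. The blind forecast that the methoxy member would have the lower barrier holds: the barrier in electronic energy above the separated molecules at ωB97M-V/def2-TZVP//B3LYP-D3(BJ)/def2-SVP in the gas phase for the chloro member, 28.6 kcal/mol, is higher than that for the methoxy member, 17.8 kcal/mol. On the size of the gap, the blind forecast of 5.0 kcal/mol for the gap by which the methoxy member would lie below the other, both barriers taken in electronic energy above the separated molecules at ωB97M-V/def2-TZVP//B3LYP-D3(BJ)/def2-SVP in the gas phase, came out 5.8 kcal/mol too small. In the calculation, the barrier in electronic energy above the separated molecules at ωB97M-V/def2-TZVP//B3LYP-D3(BJ)/def2-SVP in the gas phase of the chloro member lies 10.8 kcal/mol above that of the methoxy member.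

What do the two transition states look like? The group stands on C3. The bond to ask about now is C3-O4. The bond orders are of Wiberg's kind, in the IAO basis, at B3LYP-D3(BJ)/def2-SVP. In the optimised structures, C3-O4 at the transition state of the methoxy member, 2.02 Å, is longer than that bond at the transition state of the chloro member, 1.93 Å. Measured by bond order, the share of its change in bond order that C3-O4 has made at the transition state of the methoxy member, 35%, and that at the transition state of the chloro member, 38%, are about the same.

Next to ask about is C1-C6, the bond at the methylene end. For this bond, C1-C6 at the transition state of the chloro member, 2.16 Å, is longer than that bond at the transition state of the methoxy member, 2.06 Å. In terms of bond order, the share of its change in bond order that C1-C6 has made at the transition state of the methoxy member, 48%, is larger than that at the transition state of the chloro member, 41%.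

Where does each member stand on its path at the saddle point? The transition state of the methoxy member is central, and the transition state of the chloro member is early.

Where does the step end? As computed, the reaction energy in electronic energy between the separate, relaxed molecules of the two sides at ωB97M-V/def2-TZVP//B3LYP-D3(BJ)/def2-SVP in the gas phase for the chloro member, -32.6 kcal/mol, is higher than that for the methoxy member, -34.3 kcal/mol.

And which distance at the transition state goes along with the barrier in this pair?

In this pair the lower barrier in electronic energy above the separated molecules at ωB97M-V/def2-TZVP//B3LYP-D3(BJ)/def2-SVP in the gas phase goes with the longer C3-O4 distance at the transition state.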